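How high is the barrier of the step `CCS[C:3]([N-:1][N+:5]#[C:8]C)=[O:2]>>CCS[c:3]1[n:1][n:5][c:8](C)[o:2]1`, and which number is meant by that word?

One bond has to be made, C8-O2, and the drawing shows none that has to be broken. The reactant carries a negative formal charge on N1 and a positive one on N5. C8 is the carbon of the triple bond to N5 and bears a methyl group. O2 is the carbonyl oxygen on C3, and C3 also bears the ethylthio group. In the product, N1-C3 gains double-bond character. C3-O2 and C8-N5, drawn double and triple in the reactant, are ring bonds of the product. The product is a ring of five atoms.

The step drawn here, read from left to right, is a ring closure of an N-acyl nitrile imine to a 1,3,4-oxadiazole.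

How high does the saddle point lie above the reactant? How far does that height move from one kind of energy to the next? From which minimum is it counted? And where does the step lead?

To put numbers on these questions, the level is ωB97M-V/def2-TZVP//B3LYP-D3(BJ)/def2-SVP in the gas phase and the energies are given in electronic energy, unless something else is named; a barrier is counted from the reactant at its lowest located minimum. The bare electronic energy is the place to begin, and there the step faces a 7.1 kcal/mol barrier in electronic energy above the reactant at its lowest located minimum at ωB97M-V/def2-TZVP//B3LYP-D3(BJ)/def2-SVP in the gas phase.

Zero-point energy is the vibrational energy that a molecule keeps even in its lowest vibrational state. With that term included, the climb comes out as a 6.6 kcal/mol barrier in electronic energy with zero-point energy above the reactant at its lowest located minimum at ωB97M-V/def2-TZVP//B3LYP-D3(BJ)/def2-SVP in the gas phase. For the size of this correction, going from electronic energy to electronic energy with zero-point energy at B3LYP-D3(BJ)/def2-SVP in the gas phase moves the barrier, counted from the reactant at its lowest located minimum, by 0.5 kcal/mol, which counts as about the same.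

Enthalpy is the next kind of energy, and the step then has a 5.9 kcal/mol barrier in enthalpy above the reactant at its lowest located minimum at ωB97M-V/def2-TZVP//B3LYP-D3(BJ)/def2-SVP in the gas phase. Going from electronic energy to enthalpy at B3LYP-D3(BJ)/def2-SVP in the gas phase lowers the barrier, counted from the reactant at its lowest located minimum, by 1.2 kcal/mol.

Free energy comes after it. In the harmonic treatment the calculation arrives at a 7.9 kcal/mol barrier in free energy (harmonic, 1 atm) above the reactant at its lowest located minimum at ωB97M-V/def2-TZVP//B3LYP-D3(BJ)/def2-SVP in the gas phase. Going from electronic energy to free energy (harmonic, 1 atm) at B3LYP-D3(BJ)/def2-SVP in the gas phase moves the barrier, counted from the reactant at its lowest located minimum, by 0.8 kcal/mol, which counts as about the same.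

The treatment of the low modes is the next thing to vary, and here the step has a 7.3 kcal/mol barrier in free energy (low modes after Grimme, 1 atm) above the reactant at its lowest located minimum at ωB97M-V/def2-TZVP//B3LYP-D3(BJ)/def2-SVP in the gas phase. Going from electronic energy to free energy (low modes after Grimme, 1 atm) at B3LYP-D3(BJ)/def2-SVP in the gas phase moves the barrier, counted from the reactant at its lowest located minimum, by 0.2 kcal/mol, which counts as about the same.

The standard state closes the series of kinds of energy. On that footing the harmonic treatment yields a 7.9 kcal/mol barrier in free energy (harmonic, 1 M) above the reactant at its lowest located minimum at ωB97M-V/def2-TZVP//B3LYP-D3(BJ)/def2-SVP in the gas phase, and the other treatment of the low modes yields a 7.3 kcal/mol barrier in free energy (low modes after Grimme, 1 M) above the reactant at its lowest located minimum at ωB97M-V/def2-TZVP//B3LYP-D3(BJ)/def2-SVP in the gas phase.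

That leaves the starting point of the count. Up to here every barrier has started from the reactant at its lowest located minimum. The minimum at the reactant end of the path is a starting point of its own. Counted from it, the step faces a 5.1 kcal/mol barrier in electronic energy above the minimum at the reactant end of the path at ωB97M-V/def2-TZVP//B3LYP-D3(BJ)/def2-SVP in the gas phase.

Where does the step lead? It leads to the ring `CCSc1nnc(C)o1`.

The step has a reaction energy in electronic energy between the minima at the two ends of the path at B3LYP-D3(BJ)/def2-SVP in the gas phase that comes to -27.1 kcal/mol.

It also has a reaction energy in electronic energy between the minima at the two ends of the path at ωB97M-V/def2-TZVP//B3LYP-D3(BJ)/def2-SVP in the gas phase that comes to -36.6 kcal/mol.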